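Before anything else, a sceptic wants the drawing itself: `C[C:7](=O)[CH2:9]C[C:1](=O)[O:6]O>>O=[C:1]1C[CH2:9]1.C[C:7](=O)[O:6]O`. The forecaster thought first of a fragment exchange, in which O6 would pass from C1 to C7 and C9 would swing over to C1. What can be read off with certainty? The reactant is an open chain. C7 carries a methyl group and a carbonyl oxygen and is bonded to C9. C9 is a methylene carbon, joined through one further methylene to C1. C1 carries a carbonyl oxygen and O6, and O6 carries a hydroxyl group. On the product side C1, C9 and that further methylene close a ring of three atoms, with the carbonyl oxygen still on C1. C7 leaves with its methyl group, its carbonyl oxygen and O6, as a second peracid. Two bonds form, C9-C1 and C7-O6, and two bonds break, C9-C7 and C1-O6.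

What does that cost, and what could pay for it? The forecaster reasoned that nothing around the reacting atoms would help. It argued that C7 would be only a weak electrophile toward an oxygen still letting go of C1. It reasoned that C9 would attack C1 as an unactivated alkyl carbon, with no substituent to stabilise an anion. It expected no driving force from conjugation or charge delocalisation for breaking C9-C7. The forecaster expected the three-membered ring with its carbonyl to make the step strongly uphill. The forecaster judged that an unassisted cyclic exchange of this kind should have a barrier with nothing to ease it, and it guessed a figure for that barrier.

What would the saddle point look like? The forecaster concluded that a strongly uphill step forming such a ring should have a transition state resembling the products, so that it would be late. It expected both breaking bonds to be stretched, and it guessed a length for each. It expected C9-C7 to be the longer of the two because it thought the carbon-carbon interaction the stronger one, but that reason is mistaken, since a stronger interaction tends to make a bond shorter.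

How high is the climb, then? Any height needs its terms fixed first: energies are given in electronic energy at ωB97M-V/def2-TZVP//B3LYP-D3(BJ)/def2-SVP in the gas phase, unless something else is named, and a barrier is counted from the minimum at the reactant end of the path. With the saddle point and the minima on both sides kept as optimised at B3LYP-D3(BJ)/def2-SVP, the barrier in electronic energy above the minimum at the reactant end of the path in the gas phase comes to 87.7 kcal/mol at B3LYP-D3(BJ)/def2-SVP, 90.3 kcal/mol at M06-2X/def2-TZVP and 90.9 kcal/mol at ωB97M-V/def2-TZVP. The blind forecast of 70.0 kcal/mol for the barrier in electronic energy above the minimum at the reactant end of the path at ωB97M-V/def2-TZVP//B3LYP-D3(BJ)/def2-SVP in the gas phase came out 20.9 kcal/mol too low. The other end of the path comes next, with a 41.3 kcal/mol reaction energy in electronic energy between the minima at the two ends of the path at ωB97M-V/def2-TZVP//B3LYP-D3(BJ)/def2-SVP in the gas phase.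

What happens to the carbon-carbon bond that breaks? The path runs from C9-C7 at 1.53 Å at the reactant end of the path to C9-C7 at 2.31 Å at the transition state. The forecast of 2.10 Å for C9-C7 came out 0.21 Å too short. And the carbon-oxygen bond that breaks? Here the path runs from C1-O6 at 1.35 Å at the reactant end of the path to C1-O6 at 1.59 Å at the transition state. The forecast of 1.90 Å for C1-O6 came out 0.31 Å too long. The two forming bonds need their numbers as well. In the computed structures one runs from C9-C1 at 1.78 Å to C9-C1 at 1.46 Å at the product end of the path. The other runs from C7-O6 at 1.75 Å at the transition state to C7-O6 at 1.37 Å at the product end of the path.

What motion carries the atoms across? The transition state has a single imaginary frequency of 550i cm-1. C9-C1 makes up 41% of the stretching of the four forming and breaking bonds in the imaginary mode, and C9-C7 makes up 28% of the stretching of the four forming and breaking bonds in the imaginary mode. C7-O6 makes up 19% of the stretching of the four forming and breaking bonds in the imaginary mode, and C1-O6 makes up 12% of the stretching of the four forming and breaking bonds in the imaginary mode. The path runs in one stage.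

How far has each bond come at that point? For an answer, a measure is needed: bond orders are Wiberg bond orders in the IAO basis and charges are IAO charges, at B3LYP-D3(BJ)/def2-SVP. The bond order of C9-C7 at the transition state, 0.25, is smaller than that of C1-O6, 0.64, and the bond order of C7-O6 at the transition state, 0.45, is smaller than that of C9-C1, 0.53. C9-C7 stands at 74% of its change in bond order at the transition state, and C1-O6 stands at 42% of its change in bond order. C9-C1 stands at 53% of its change in bond order, and C7-O6 stands at 44% of its change in bond order. Along the path C9-C7 changes before C7-O6. The four forming and breaking bonds have made 53% of their change in bond order on average at the transition state. The blind forecast that the transition state would be late does not hold: the saddle point is central.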